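Student: Which bonds change when these two molecules become one, and what sits at the reacting atoms?

Tutor: Take the reaction as drawn, `[cH:11]1[cH:7][n:6][n:3][cH:9][n:5]1.CN(C)C(=O)[CH:10]=[CH2:4]>>CN(C)C(=O)[C@H:10]1[C@@H:9]2[N:3]=[N:6][C@@H:7]([CH:11]=[N:5]2)[CH2:4]1`, and start at the reacting atoms: on the alkene, C10 bears the dimethylamide group and C4 is a methylene end, while on the ring, C7 and C9 each bear one hydrogen. As drawn, from left to right, this step is a Diels-Alder reaction of an azine with an alkene or allene. The azine, `[cH:11]1[cH:7][n:6][n:3][cH:9][n:5]1`, is a six-membered ring of three carbons, C7, C9 and C11, and three nitrogens, N3, N5 and N6, with N3 and N6 bonded to each other. C7 and C9 face each other across this ring. The alkene, `[CH2:4]=[CH:10]C(=O)N(C)C`, has its double bond between C4 and C10. The product side holds one molecule, `CN(C)C(=O)[C@@H:10]1[CH2:4][C@@H:7]2[CH:11]=[N:5][C@H:9]1[N:3]=[N:6]2`. Two bonds are new there: C7-C4 at the methylene end and C9-C10 at the carbon bearing the dimethylamide group. C4-C10 drops to a single bond. N6-N3 rises to a double bond. C11-N5 rises to a double bond too. C7-N6, N3-C9, C9-N5 and C11-C7 each drop to a single bond. C7 and C9 are now the bridgeheads of a bicyclic skeleton, linked by three two-atom bridges: N6-N3, C11-N5 and C4-C10.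

The class is one in which two molecules become one; a single level serves throughout, B3LYP-D3(BJ)/def2-SVP in the gas phase, for geometries and harmonic frequencies too; both reaction energies are differences between the separate, relaxed molecules of the two sides, product side less reactant side. This step's reaction energy: -16.9 kcal/mol in electronic energy, -12.5 kcal/mol with zero-point energy; the correction is +4.4 kcal/mol. Every vibration keeps some energy even at absolute zero, its zero-point energy; two molecules end as one, so free motion has turned into further vibrations, and the product side holds more zero-point energy. Over all 22,029 computed steps in which two molecules become one, whatever their class, none larger than 28 non-hydrogen atoms, the corrections have their median at +4.5 kcal/mol; +3.4 kcal/mol to +5.6 kcal/mol holds four in five; for a similar step of a class not counted here: add 4.5 kcal/mol to its electronic reaction energy; margin 1.1 kcal/mol. That margin comes from the classes counted, most of them cycloadditions, and holds less often outside them. Among 586 counted steps of this class the median correction is +4.1 kcal/mol; +3.6 kcal/mol to +4.6 kcal/mol holds four in five; this step's own correction lies inside that range. On a further step of the class the estimate of the reaction energy with zero-point energy is its electronic reaction energy plus 4.1 kcal/mol, give or take 0.5 kcal/mol (how far that range reaches from its median); neither margin says how accurate a reaction energy is at this level: each measures the spread of the correction. The coarser rule, worked on this step, gives -12.4 kcal/mol where the calculation has -12.5 kcal/mol: 0.1 kcal/mol apart, inside the coarser rule's margin of 1.1 kcal/mol. The class's rule yields -16.9 kcal/mol plus 4.1 kcal/mol, that is -12.8 kcal/mol, and leaves 0.3 kcal/mol to the computed -12.5 kcal/mol: inside the class's margin of 0.5 kcal/mol; on this step the rule by the count of molecules is the closer of the two.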